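The bonds that have to be made and broken are named by the atom labels of the reaction as drawn: `FC(F)(F)[C:9]#[N+:8][S-:3].CN(C)C(=O)[C:2]#[N:1]>>CN(C)C(=O)[c:2]1[s:3][n:8][c:9](C(F)(F)F)[n:1]1`. As drawn, from left to right, this step is a 1,3-dipolar cycloaddition of a nitrile sulfide to a nitrile. Two bonds form, C9-N1 and S3-C2, and the drawing shows no bond that breaks outright. C9-N8 and N1-C2, each a triple bond on the reactant side, become bonds of the new ring. One reactant is the nitrile sulfide, a chain of three atoms, C9, N8 and S3, with a formal positive charge on N8 and a formal negative charge on S3. Its carbon end, C9, carries a trifluoromethyl group, and its sulfur end, S3, has no further substituent. The other reactant is the nitrile, whose cyano group has N1 as its terminal atom and C2 as its carbon, and C2 is joined to the carbonyl carbon of a dimethylamide group. The product is a neutral five-membered ring of one sulfur, two nitrogen and two carbon atoms. Read round the ring, the atoms are S3, N8, C9, N1 and C2, and C2 closes on S3. Electronic energies in the gas phase are used throughout; the geometries come from B3LYP-D3(BJ)/def2-SVP and stay the same at both levels; by reaction energy is meant the difference between the separate, relaxed molecules of the two sides. At M06-2X/def2-TZVP this step's reaction energy is -65.1 kcal/mol; at ωB97M-V/def2-TZVP it is -69.7 kcal/mol; that is a shift of -4.6 kcal/mol. Within the class, over 61 counted steps, the shift has its median at -5.0 kcal/mol; -5.6 kcal/mol to -4.2 kcal/mol holds eight of ten; this step, one of those counted, lies inside that span. As to a further step of the class, the estimate of the reaction energy at ωB97M-V/def2-TZVP is the value at M06-2X/def2-TZVP less 5.0 kcal/mol, allowing 0.8 kcal/mol (how far the span above reaches from its median); the margin tells how well the one level can stand in for the other in this class, not how accurate either is. This step by the rule: -65.1 kcal/mol less 5.0 kcal/mol comes to -70.1 kcal/mol; the calculation at ωB97M-V/def2-TZVP has -69.7 kcal/mol, a gap of 0.4 kcal/mol, inside the margin.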